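`C[N-:1][N+:4]#[C:2]C(F)(F)F.Fc1c(F)c(F)c(C[C:3]#[CH:5])c(F)c1F`

Look in this reaction for C2-C5 and N1-C3, the two bonds that have to be made, and then ask what has to be broken: `C[N-:1][N+:4]#[C:2]C(F)(F)F.Fc1c(F)c(F)c(C[C:3]#[CH:5])c(F)c1F>>C[n:1]1[n:4][c:2](C(F)(F)F)[cH:5][c:3]1Cc1c(F)c(F)c(F)c(F)c1F`. As drawn, from left to right, this step is a 1,3-dipolar cycloaddition of a nitrile imine to an alkyne.

You have two molecules on the left. What is `C[N-:1][N+:4]#[C:2]C(F)(F)F`? It is a chain of N1, N4 and C2, with a formal minus charge on N1, a formal plus charge on N4 and a triple bond between N4 and C2. A methyl group sits on N1, and a trifluoromethyl group sits on C2. And `[CH:5]#[C:3]Cc1c(F)c(F)c(F)c(F)c1F`? It is a terminal alkyne with a triple bond between C3 and C5. C5 carries a hydrogen, and C3 carries a methylene group that links it to a benzene ring with five fluorines.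

On the right you have one molecule, `C[n:1]1[n:4][c:2](C(F)(F)F)[cH:5][c:3]1Cc1c(F)c(F)c(F)c(F)c1F`, a pyrazole whose five-membered ring runs N1, N4, C2, C5, C3. The pyrazole is drawn neutral.

Which end meets which? C2-C5 is a new bond between the carbon with the trifluoromethyl group and the alkyne carbon with the hydrogen. N1-C3 is a new bond between the nitrogen with the methyl group and the alkyne carbon with the methylene group.

And what has to be broken? No pair of atoms parts. What gives way is the two triple bonds: C2-N4 and C5-C3 are each drawn triple on the left and stand as ring bonds on the right.

The two reaction energies told here are taken between the separate, relaxed molecules of the two sides, as the product side's energy less the reactant side's; the class is one in which two molecules become one; energies, geometries and harmonic frequencies alike come from B3LYP-D3(BJ)/def2-SVP, gas phase; free energies are for ideal gases at 298.15 K, each species at 1 atm. The correction of this step is +20.8 kcal/mol: its reaction energy is -119.2 kcal/mol in electronic energy and -98.4 kcal/mol in free energy. +16.4 kcal/mol is the entropy term by itself: two freely moving molecules have become one, which trades translation and rotation for vibration; beside the entropy term stands +4.4 kcal/mol of zero-point energy and thermal enthalpy. Whatever the class, over 22,021 computed steps in which two molecules become one, the largest with 28 non-hydrogen atoms, the correction has a median of +18.1 kcal/mol, and four in five lie between +16.1 kcal/mol and +19.7 kcal/mol; where no class is known, add 18.1 kcal/mol to the electronic reaction energy and keep a margin of 2.0 kcal/mol. The margin is too narrow for some kinds of joining, though, whose correction is only about 15 kcal/mol. Within the class, over 384 counted steps, the correction has its median at +20.0 kcal/mol; +18.5 kcal/mol to +21.5 kcal/mol holds four of five; the step told here stands inside that range. Knowing the class sharpens the estimate: add 20.0 kcal/mol to the electronic reaction energy of a further step to reach the one in free energy, margin 1.5 kcal/mol, that range's farthest reach from its median; such a margin covers the correction alone and says nothing of how accurate either reaction energy is. On this step the coarser rule gives -101.1 kcal/mol against -98.4 kcal/mol computed: 2.7 kcal/mol apart, outside the coarser rule's margin of 2.0 kcal/mol. The class's rule, worked likewise: -119.2 kcal/mol plus 20.0 kcal/mol gives -99.2 kcal/mol, 0.8 kcal/mol from the computed -98.4 kcal/mol, inside the class's margin of 1.5 kcal/mol; the nearer estimate is the class's.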